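The bonds to make and break carry their atom labels in the reaction as drawn: `C[CH:2]=[N+:6]=[N-:9].CC(=O)C1=CC(=O)[CH:7]=[CH:8]C1=O>>CC(=O)C1=CC(=O)[C@@H:7]2[N:9]=[N:6][C@@H:2](C)[C@@H:8]2C1=O`. As drawn, from left to right, this step is a 1,3-dipolar cycloaddition of a diazo compound to an alkene. Two new bonds have to be made, C2-C8 and N9-C7. C2-N6 drops to a single bond. C8-C7 drops to a single bond.

The diazo partner, `C[CH:2]=[N+:6]=[N-:9]`, is diazoethane. Its carbon C2 bears one methyl group and one hydrogen and is doubly bonded to N6, the middle nitrogen, which has a formal positive charge. N9, the end nitrogen, has the formal negative charge.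

The alkene partner, `CC(=O)C1=CC(=O)[CH:7]=[CH:8]C1=O`, is an acetyl quinone: a six-membered ring of carbons with two ring carbonyl groups and two ring double bonds. One of these double bonds carries the acetyl group and stays as drawn. The other is C8-C7, with one hydrogen on each of its carbons. Each of these two carbons has a ring carbonyl carbon as its neighbour. The carbonyl beside C8 is bonded to the ring carbon with the acetyl group, and the carbonyl beside C7 is bonded to the ring carbon with a hydrogen. The methyl-bearing C2 joins C8, and N9 joins C7.

The product, `CC(=O)C1=CC(=O)[C@@H:7]2[N:9]=[N:6][C@@H:2](C)[C@@H:8]2C1=O`, has a new five-membered ring of C2, N6, N9, C7 and C8, fused to the six-membered ring at C7 and C8. The two nitrogens lie side by side in it, joined by a double bond, and the molecule has no formal charges. C2, C7 and C8 are now stereocentres, each with one hydrogen.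

Geometries from B3LYP-D3(BJ)/def2-SVP; on them electronic energies in the gas phase, barriers from the complex of the two partners. From the separated molecules this step's barrier at B3LYP-D3(BJ)/def2-SVP reads 1.2 kcal/mol; they first bind to a complex 11.6 kcal/mol below them, and from that complex the barriers here are counted. The depth of the complex is no sharp number here: in a double-zeta basis close partners borrow each other's basis functions, and that lowers both the complex and the transition state by a few kcal/mol against the separated molecules. 12.8 kcal/mol at B3LYP-D3(BJ)/def2-SVP, 12.7 kcal/mol at ωB97M-V/def2-TZVP: this step's barrier moves by -0.1 kcal/mol between the two. In its class, 674 steps computed alike, the same change comes to +2.0 kcal/mol in the median and to between +1.0 kcal/mol and +3.0 kcal/mol in eight of ten: this step lies under the lower end of that span. In eight of ten or more of these steps the class's median, added to the barrier at B3LYP-D3(BJ)/def2-SVP, gave the barrier at ωB97M-V/def2-TZVP to within 1.0 kcal/mol: on a next step of the class computed alike allow for that much. On this step itself 12.8 kcal/mol with the median added gives 14.8 kcal/mol, 2.1 kcal/mol from the 12.7 kcal/mol at ωB97M-V/def2-TZVP: outside that allowance; with nothing added the two barriers lie 0.1 kcal/mol apart; this step is one of the 674 steps counted.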